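Question: follow the reaction `O=[C:4]=[C:9](F)F.CC[C:3]#[C:1]C1CC1>>CC[C:3]1=[C:1](C2CC2)[C:4](=O)[C:9]1(F)F` along its path, and state where the transition state lies, how high it stands and how the two new bonds share the change.

Answer: two bonds have to be made, and the labels say which. C9-C3 forms and C4-C1 forms. In the ketene `O=[C:4]=[C:9](F)F`, C4 is the carbon that bears the oxygen and C9 is the carbon that bears the two fluorines. In the alkyne `CC[C:3]#[C:1]C1CC1`, C3 bears the ethyl group and C1 bears the cyclopropyl group. So each end of the triple bond finds a partner: C3 goes to C9, and C1 goes to C4. No bond has to break outright. C9-C4 drops to a single bond, and C1-C3, a triple bond on the left, is a double bond on the right. The product `CC[C:3]1=[C:1](C2CC2)[C:4](=O)[C:9]1(F)F` holds a new ring of four members. The oxygen stays on C4 and both fluorines stay on C9. The step drawn here, read from left to right, is a [2+2] cycloaddition of a ketene with an alkyne to a cyclobutenone.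

Two matters stay open, the place of the transition state and the order of the two new bonds, and both need numbers. What follows is electronic energy at B3LYP-D3(BJ)/def2-SVP in the gas phase, with each barrier counted from the complex of the two partners, wherever nothing else is named. The bond orders are of Wiberg's kind, in the IAO basis.

Take the atom pairs C4 and C1, C9 and C3 on the path: once 2% of the stretch of the path in which the bonds change lies behind, the electronic energy at B3LYP-D3(BJ)/def2-SVP in the gas phase has come to 2.7 kcal/mol above the complex of the two partners; C9-C3 measures 2.90 Å (bond order 0.02), C4-C1 measures 2.35 Å (0.12). Where does the transition state lie? The transition state is reached at 18% of the stretch of the path in which the bonds change. How high does it stand? The calculation gives a barrier that comes to 5.7 kcal/mol in electronic energy above the complex of the two partners at B3LYP-D3(BJ)/def2-SVP in the gas phase. Beside it stands a barrier that comes to 6.9 kcal/mol in electronic energy above the complex of the two partners at ωB97M-V/def2-TZVP//B3LYP-D3(BJ)/def2-SVP in the gas phase.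

Which of the two new bonds has come further at the transition state? At the transition state, C4-C1 is further along than C9-C3. Is that transition state early or late? Early or late is judged here by the bond orders: on average the two forming bonds have come 23% of their way at the transition state (early under 40%, late over 60%), which makes it early; the place on the way, in per cent of the stretch, is a second measure. Do C9-C3 and C4-C1 change together or one after the other? Along the path C9-C3 lags behind C4-C1. In terms of the path, C4-C1 is half changed at 21% of the stretch of the path in which the bonds change, and C9-C3 is half changed at 69% of that stretch.

Turn then to C9 and C3, and to C4 and C1: once 50% of the stretch of the path in which the bonds change lies behind, the electronic energy at B3LYP-D3(BJ)/def2-SVP in the gas phase has come to 2.7 kcal/mol above the complex of the two partners; C9-C3 measures 2.51 Å (bond order 0.28), C4-C1 measures 1.58 Å (0.75). At 50% of that stretch the path is not yet at its end: the energy there lies 71.9 kcal/mol above the minimum at the product end of the path. For the step as a whole, the calculation finds a reaction energy that comes to -69.2 kcal/mol in electronic energy between the minima at the two ends of the path at B3LYP-D3(BJ)/def2-SVP in the gas phase.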